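Two bonds have to be made in `Br[C:6]#[N+:9][O-:1].CC(C)(C)[C:7](c1ncco1)=[S:2]>>CC(C)(C)[C@@:7]1(c2ncco2)[O:1][N:9]=[C:6](Br)[S:2]1`, C6-S2 and O1-C7, and none is drawn as breaking outright. The step drawn here, read from left to right, is a 1,3-dipolar cycloaddition of a nitrile oxide to a thiocarbonyl group. Partner A is `[O-:1][N+:9]#[C:6]Br`, which bears O1, C6 and N9, and partner B is `CC(C)(C)[C:7](=[S:2])c1ncco1`, which bears S2 and C7. C6-N9 is drawn as a triple bond on the left and as a double bond on the right, and S2-C7 drops to a single bond. O1-N9 is drawn as a single bond on both sides. The product is a five-membered ring running through C7, O1, N9, C6 and S2. C6 carries the bromine atom, while C7 carries a tert-butyl group and an oxazole ring, joined through the ring carbon that stands between nitrogen and oxygen.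

Does the path stop at an intermediate between the two new bonds? How far has each bond come at the saddle point, and does either partner hand electrons to the other? The path has a single stage. The optimised saddle point has C6-S2 at 2.43 Å and O1-C7 at 2.59 Å at the transition state. The ring closes with C6-S2 measuring 1.76 Å at the product end of the path and O1-C7 measuring 1.45 Å. This saddle point has a single imaginary frequency of 249i cm-1. Of the stretching of the two forming bonds in the imaginary mode, C6-S2 makes up 68%.

How far have the new bonds come? The charges are IAO charges and the bond orders are of Wiberg's kind, in the IAO basis, at B3LYP-D3(BJ)/def2-SVP. The bond order of C6-S2 at the transition state, 0.26, is larger than that of O1-C7, 0.13. C6-S2 stands at 25% of its change in bond order at the transition state, and O1-C7 stands at 14% of its change in bond order. Along the path O1-C7 lags behind C6-S2. On average the two forming bonds stand at 20% of their change in bond order at the transition state, and the transition state is early. What remains of the bonds present in the reactants? The saddle point shows a C6-N9 bond order of 2.10 at the transition state, an S2-C7 bond order of 1.57 and an O1-N9 bond order of 1.42. As for electrons passing between the partners, the saddle point carries a net charge of -0.01 e on partner A at the transition state and a net charge of 0.01 e on partner B at the transition state.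

What does it cost to bend each partner into shape, and how high is the climb? Energies now enter the argument: what follows is enthalpy at ωB97M-V/def2-TZVP on geometries from B3LYP-D3(BJ)/def2-SVP in the gas phase wherever nothing else is named, with each barrier counted from the complex of the two partners. The electronic distortion energy of partner A at B3LYP-D3(BJ)/def2-SVP in the gas phase, 9.0 kcal/mol, is larger than that of partner B, 2.1 kcal/mol. Against this cost stands an electronic interaction energy of -13.6 kcal/mol between the two distorted partners at the transition state at B3LYP-D3(BJ)/def2-SVP in the gas phase. For the climb itself, the calculation gives a 6.9 kcal/mol barrier in enthalpy above the complex of the two partners at ωB97M-V/def2-TZVP//B3LYP-D3(BJ)/def2-SVP in the gas phase. The path ends with a reaction energy in enthalpy between the minima at the two ends of the path at ωB97M-V/def2-TZVP//B3LYP-D3(BJ)/def2-SVP in the gas phase that comes to -46.3 kcal/mol.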